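`Cl[CH2:9][C:7]([CH:1]=[N+:4]=[N-:5])=[O:3]>>[N:5]#[N:4].Cl[CH2:9][CH:1]=[C:7]=[O:3]`

`CCO[CH2:9][C:7](=O)[CH:1]=[N+:4]=[N-:5]>>CCO[CH2:9][CH:1]=[C:7]=O.[N:4]#[N:5]`

The two reactions shown share their class: either one, taken from left to right as drawn, is a Wolff rearrangement.

One group separates the two structures: the chloro member has a chlorine atom on C9 where the ethoxy member has an ethoxy group, bound through its oxygen. On the left-hand side of each reaction stands one molecule, a diazo ketone: the carbonyl carbon C7 carries C9 and C1, and C1 carries the diazo unit of N4 and N5. On the right-hand side stand two molecules: dinitrogen, made up of N4 and N5, and a ketene, in which C9 sits on C1. In both members, C9-C1 forms as a new bond, C7-C1 rises to a double bond, and N4-N5 gains triple-bond character. C9-C7 breaks, and C1-N4 breaks. The changed group sits directly on C9, an atom whose bonds change, on both sides of each reaction.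

A difference of 1.0 kcal/mol or less is too close to call; above that, the lower reaction energy is the more negative or less positive one; what is compared throughout is the electronic reaction energy at B3LYP-D3(BJ)/def2-SVP; either member's reaction energy is a difference between the separate, relaxed molecules of the two sides: right-hand side less left-hand side; the structures of reactants and products were optimised once, in the gas phase, and both media use them.

The chloro member's reaction energy in the gas phase amounts to -22.8 kcal/mol, the ethoxy member's to -22.2 kcal/mol: too close to call, the difference being 0.6 kcal/mol.

Taken in a conductor-like polarizable continuum model of acetonitrile, the reaction energy is -21.7 kcal/mol in the chloro member's case and -19.9 kcal/mol in the ethoxy member's, so that the chloro member lies 1.8 kcal/mol lower.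

The ethoxy member's reaction energy less the chloro member's equals the energy of an exchange on paper, in which the ethoxy member's reaction runs forwards and the chloro member's backwards.

The step from the gas phase to the conductor-like model of acetonitrile changes the reaction energy of the chloro member by +1.1 kcal/mol and that of the ethoxy member by +2.3 kcal/mol: the difference goes from +0.6 kcal/mol to +1.8 kcal/mol, a change of 1.2 kcal/mol.

For 135 pairs from 108 reactions of the class, a reaction energy shifts by 2.5 kcal/mol in the median, a difference by 0.6 kcal/mol (sizes only); eight in ten differences change by 1.0 kcal/mol at most; a lower member can be named in the gas phase in 63 pairs: in the conductor-like model of acetonitrile the same member is lower in 50, the other in none, and the call is too close in 13; this pair was itself counted.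

For one more pair from the class, carry the difference in the gas phase over unchanged; eight times out of ten the difference in the conductor-like model of acetonitrile lies within 1.0 kcal/mol of that; of the 63 ranked pairs the ranking survives in 50; single reaction energies are shifted at least twice as much, 2.5 kcal/mol against 0.6 kcal/mol in the median; the 1.0 kcal/mol reflects how the differences scatter, not how accurate the continuum model is.

Held against that rule, this pair's difference changes by 1.2 kcal/mol, outside the rule's 1.0 kcal/mol; the call is too close in the gas phase; in the conductor-like model of acetonitrile the lower reaction energy belongs to the chloro member.

How often such an estimate holds was counted on some computed cases of the class; for further cases it may hold less often.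

B3LYP-D3(BJ)/def2-SVP puts the gas-phase reaction energies too high: on the same geometries ωB97M-V/def2-TZVP gives -34.3 kcal/mol for the chloro member and -34.0 kcal/mol for the ethoxy member.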